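`[F-:9].CC(C)C[N+:4](C)(C)[CH3:3]`

Let us take this one slowly, class. Two bonds carry the whole event: F9-C3 forms, and C3-N4 breaks. Look at what is drawn. The first partner is the bare anion `[F-:9]`. The second is the cation `CC(C)C[N+:4](C)(C)[CH3:3]`, in which N4 holds a formal positive charge and four carbon substituents: three methyl groups and one isobutyl group. C3 is one of the methyl carbons. On the product side you find `[F:9][CH3:3]`, where C3 now belongs to F9, and the neutral amine `CC(C)C[N:4](C)C`, where N4 keeps the isobutyl group and the two remaining methyl groups. Both formal charges are gone.

What do you want to know? Three things. How high does the energy stand along the way? Where on the path does the transition state lie? And how far has each of the two bonds come at the points we stop at?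

Two conventions, and then we walk. For the energies, the level is B3LYP-D3(BJ)/ma-def2-SVP (with p functions on hydrogen) in a conductor-like polarizable continuum model of acetonitrile and the energies are given in electronic energy, unless something else is named; a barrier is counted from the complex of the two partners; the geometries were optimised in that medium too. For the bonds, bond orders are Wiberg bond orders in the IAO basis.

Does the path have a resting place between its two ends? In the calculation, the path runs in one stage. You have one hill to walk over, then.

Our opening stop lies on the reactant side of that hill. Keep your eye on C3 and its two neighbours on the axis of change, F9 on one side and N4 on the other. Here, 24% into the stretch of the path in which the bonds change, the electronic energy at B3LYP-D3(BJ)/ma-def2-SVP (with p functions on hydrogen) in a conductor-like polarizable continuum model of acetonitrile stands at 16.0 kcal/mol above the complex of the two partners; F9-C3 is 2.13 Å long (bond order 0.13), C3-N4 is 1.74 Å long (0.75).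

Now, where is the top? The computed path says that the transition state comes at 57% of the stretch of the path in which the bonds change. How does that place look in terms of the bonds? As for that, judged by how far the bond changes have come, the transition state is central. You can also ask of each bond where it passes its own midpoint: F9-C3 is half changed at 57% of the stretch of the path in which the bonds change, and C3-N4 is half changed at 51% of that stretch.

Walk on past the top, to the product side. Look again at the same three atoms, and read the two lengths and the two bond orders against those of the stop before. At this place, 77% into the stretch of the path in which the bonds change, the electronic energy at B3LYP-D3(BJ)/ma-def2-SVP (with p functions on hydrogen) in a conductor-like polarizable continuum model of acetonitrile stands at 22.5 kcal/mol above the complex of the two partners; F9-C3 is 1.62 Å long (bond order 0.64), C3-N4 is 2.24 Å long (0.20).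

That leaves the height of the hill itself, the number you came for. With the geometries' own method the climb comes out as a barrier of 26.8 kcal/mol in electronic energy above the complex of the two partners at B3LYP-D3(BJ)/ma-def2-SVP (with p functions on hydrogen) in a conductor-like polarizable continuum model of acetonitrile. Does a second method on the same geometries give its own figure? It does, and the result is a barrier of 22.4 kcal/mol in electronic energy above the complex of the two partners at ωB97M-V/def2-TZVP//B3LYP-D3(BJ)/ma-def2-SVP (with p functions on hydrogen) in a conductor-like polarizable continuum model of acetonitrile.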